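Question: which bonds are made and broken in `N#C[C:3]1=[CH:1]CC[CH:9]=[CH:6]1.C=C[CH:2]=[O:8]>>C=C[C@H:2]1[C@@H:1]2CC[C@@H:9]([CH:6]=[C:3]2C#N)[O:8]1`, and what barrier does the calculation give for this step? As drawn, from left to right, this step is a hetero-Diels-Alder reaction of a diene with a heterodienophile. C1-C2 and C9-O8 have to be made, and these two new single bonds are the only bonds that form; no bond breaks outright. The diene is `N#C[C:3]1=[CH:1]CC[CH:9]=[CH:6]1`, a carbon ring of six atoms with one double bond between C1 and C3 and another between C6 and C9. The single bond C3-C6 links these two double bonds, and two methylene groups complete the ring between C1 and C9. C3 carries the cyano group, while C1, C6 and C9 each carry one hydrogen. The heterodienophile is `C=C[CH:2]=[O:8]`, propenal, in which the aldehyde carbon C2 is double bonded to O8 and carries one hydrogen and a vinyl group. That vinyl group is unchanged from one side of the drawn reaction to the other. C1, the diene end bonded to the cyano-bearing C3, joins C2, and C9, the diene end bonded to C6, joins O8. In the same step C1-C3, C6-C9 and C2-O8 each drop to a single bond, and C3-C6 rises to a double bond. The transition state is endo, and its reacting atoms form a ring of six atoms. The product `C=C[C@@H:2]1[O:8][C@@H:9]2[CH:6]=[C:3](C#N)[C@H:1]1CC2` is a bridged bicycle with C1 and C9 as its bridgeheads. Its new ring runs through C1, C2, O8, C9, C6 and C3. C2 now bears O8, C1, the vinyl group and one hydrogen, and the cyano group sits on the new double bond at C3. Electronic energies in the gas phase, barriers from the separated molecules; both levels on geometries from B3LYP-D3(BJ)/def2-SVP. This step's barrier is 25.6 kcal/mol at M06-2X/def2-TZVP and 25.6 kcal/mol at ωB97M-V/def2-TZVP: it moves by 0.0 kcal/mol. Among the 638 steps of its class computed alike the median move is -0.2 kcal/mol; between -1.2 kcal/mol and +0.8 kcal/mol lie eight of ten: this step lies inside that span. The class's median move, -0.2 kcal/mol, is small: what counts on a next step of this class computed alike is the allowance: the barrier at M06-2X/def2-TZVP with the median added came within 1.0 kcal/mol of the barrier at ωB97M-V/def2-TZVP in eight of ten or more of these steps. Held against this step: the sum, 25.4 kcal/mol, lies 0.2 kcal/mol from the barrier at ωB97M-V/def2-TZVP, 25.6 kcal/mol: inside the allowance.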